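Let me start from the drawing: `C/[C:3](C[N:8](C)[CH:5]=O)=[CH:7]\N>>C[C:3]1([CH:7](N)[CH:5]=O)C[N:8]1C`. C3 carries a methyl group and a methylene group, and that methylene group leads to N8. C7 is double-bonded to C3 and carries an amino group and one hydrogen. N8 carries a methyl group and the formyl carbon C5, which keeps its oxygen.

Now I read off the changes. The C5-C7 bond forms, so the formyl group passes from N8 to C7. The N8-C3 bond forms. The N8-C5 bond breaks. C3-C7 drops to a single bond. In the product, the methylene carbon, C3 and N8 make a three-membered ring, and C7 holds the amino group and the formyl group. At the saddle point, the reacting atoms C3, C7, C5 and N8 form a ring of four atoms.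

I take the saddle point and the minima on both sides as optimised at B3LYP-D3(BJ)/def2-SVP. Every other level here is a single point on those geometries. Three questions stay open. How high is the barrier at each level? What does the reaction energy come to at each level? How far does each level stand from the geometry's own?

I need a convention for the energies. Energies are given in electronic energy at B3LYP-D3(BJ)/def2-SVP in the gas phase, unless something else is named, and a barrier is counted from the minimum at the reactant end of the path.

I begin with the barrier at the geometry's own level. The calculation gives the step a 74.6 kcal/mol barrier in electronic energy above the minimum at the reactant end of the path at B3LYP-D3(BJ)/def2-SVP in the gas phase. The dispersion term comes off next. This single point gives a 75.1 kcal/mol barrier in electronic energy above the minimum at the reactant end of the path at B3LYP/def2-SVP//B3LYP-D3(BJ)/def2-SVP in the gas phase. Now I turn to the next single point. Here I find a 74.4 kcal/mol barrier in electronic energy above the minimum at the reactant end of the path at M06-2X/def2-TZVP//B3LYP-D3(BJ)/def2-SVP in the gas phase. One level remains. For the same saddle point I get a 72.4 kcal/mol barrier in electronic energy above the minimum at the reactant end of the path at ωB97M-V/def2-TZVP//B3LYP-D3(BJ)/def2-SVP in the gas phase.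

Now the two ends of the path. How far apart do the minima lie? I keep the same order of levels. I start from a reaction energy in electronic energy between the minima at the two ends of the path at B3LYP-D3(BJ)/def2-SVP in the gas phase that comes to 34.4 kcal/mol. Then I have a reaction energy in electronic energy between the minima at the two ends of the path at B3LYP/def2-SVP//B3LYP-D3(BJ)/def2-SVP in the gas phase that comes to 35.2 kcal/mol. Next stands a reaction energy in electronic energy between the minima at the two ends of the path at M06-2X/def2-TZVP//B3LYP-D3(BJ)/def2-SVP in the gas phase that comes to 28.4 kcal/mol. The last entry is a reaction energy in electronic energy between the minima at the two ends of the path at ωB97M-V/def2-TZVP//B3LYP-D3(BJ)/def2-SVP in the gas phase that comes to 28.6 kcal/mol.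

That leaves the shifts of the barrier, again in the same order. I take the dispersion term to begin with. At B3LYP-D3(BJ)/def2-SVP, in electronic energy, the D3(BJ) dispersion term moves the barrier, counted from the minimum at the reactant end of the path, by 0.5 kcal/mol, which counts as about the same. Now the next single point. Set against B3LYP-D3(BJ)/def2-SVP, M06-2X/def2-TZVP//B3LYP-D3(BJ)/def2-SVP moves the barrier, counted from the minimum at the reactant end of the path, by 0.2 kcal/mol, which counts as about the same, both in electronic energy in the gas phase. And the last one. Set against B3LYP-D3(BJ)/def2-SVP, ωB97M-V/def2-TZVP//B3LYP-D3(BJ)/def2-SVP lowers the barrier, counted from the minimum at the reactant end of the path, by 2.3 kcal/mol, both in electronic energy in the gas phase.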